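`CC[C:1]([CH2:2][O:9][CH:6]=[CH2:8])=[CH2:7]`

Bonds come before anything else. C8-C7 forms. O9-C2 breaks. That is one bond made and one bond lost, and the remaining changes sit between them.

I write the reactant as `CC[C:1]([CH2:2][O:9][CH:6]=[CH2:8])=[CH2:7]`. O9 links the methylene C2 to the vinyl carbon C6. C6 is double-bonded to C8. C2 hangs on C1, and C1 is double-bonded to C7 and also carries the ethyl group. The product is `CC[C:1](=[CH2:2])[CH2:7][CH2:8][CH:6]=[O:9]`. Now I go round. C8-C6 drops to a single bond. C6-O9 rises to a double bond, and that gives the aldehyde. C1-C7 drops to a single bond. C2-C1 rises to a double bond. So the alkene has moved across C1, and the ethyl group stays where it was.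

The reacting atoms are C1, C2, O9, C6, C8 and C7. At the saddle point they form a ring of six atoms, and the calculation finds it as a boat.

Now I need energies, and I need a convention for them. Here the level is B3LYP-D3(BJ)/def2-SVP in the gas phase and the energies are given in electronic energy, unless something else is named; a barrier is counted from the reactant at its lowest located minimum. The saddle point and the minima on both sides were optimised there. Every other level is a single point on those structures.

What is open? How high is the barrier at the geometry's own level? What does each of the other levels do to that number? I take the shifts before the barriers, one level after another.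

I start with the plain relative of the home level: set against B3LYP-D3(BJ)/def2-SVP, B3LYP/6-31G(d)//B3LYP-D3(BJ)/def2-SVP moves the barrier, counted from the reactant at its lowest located minimum, by 0.8 kcal/mol, which counts as about the same, both in electronic energy in the gas phase.

Next I keep the home method and change the basis set: set against B3LYP-D3(BJ)/def2-SVP, B3LYP-D3(BJ)/def2-TZVP//B3LYP-D3(BJ)/def2-SVP lowers the barrier, counted from the reactant at its lowest located minimum, by 1.8 kcal/mol, both in electronic energy in the gas phase.

Then comes a level with a new name: set against B3LYP-D3(BJ)/def2-SVP, M06-2X/6-31G(d)//B3LYP-D3(BJ)/def2-SVP raises the barrier, counted from the reactant at its lowest located minimum, by 7.1 kcal/mol, both in electronic energy in the gas phase.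

Two levels are left, and they share their first name. For one of them, set against B3LYP-D3(BJ)/def2-SVP, ωB97X-D/6-311+G(d,p)//B3LYP-D3(BJ)/def2-SVP raises the barrier, counted from the reactant at its lowest located minimum, by 4.6 kcal/mol, both in electronic energy in the gas phase.

For its partner, set against B3LYP-D3(BJ)/def2-SVP, ωB97X-D/def2-SVP//B3LYP-D3(BJ)/def2-SVP raises the barrier, counted from the reactant at its lowest located minimum, by 7.0 kcal/mol, both in electronic energy in the gas phase.

Those are the shifts. How high does the barrier itself stand at each level? In the same order of names, the barrier in electronic energy above the reactant at its lowest located minimum in the gas phase, always with the saddle point and the minima on both sides as optimised at B3LYP-D3(BJ)/def2-SVP, comes to 32.2 kcal/mol at B3LYP-D3(BJ)/def2-SVP, 32.9 kcal/mol at B3LYP/6-31G(d), 30.4 kcal/mol at B3LYP-D3(BJ)/def2-TZVP, 39.3 kcal/mol at M06-2X/6-31G(d), 36.8 kcal/mol at ωB97X-D/6-311+G(d,p) and 39.2 kcal/mol at ωB97X-D/def2-SVP.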